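Notes to self on the hydride and proton swap in `C[C:6](=[O:8])C(C)(N)[CH:7](N)[OH:9]`, going to `CC(O)C(C)(N)C(N)=O`.

On first seeing the structures, the forecaster thought of an internal redox step in which the carbinol group and the carbonyl group would exchange roles. The forecaster pictured H7 leaving C7 as a hydride toward C6, and it reasoned that H9 would move from O9 to O8 in the same motion. The forecaster judged the hydride part to be the costly part, and it expected the bent arrangement of carbon, hydrogen and carbon to make the barrier high. The forecaster reasoned that the amino group on C7 should help H7 leave and should bring the barrier down somewhat. The forecaster argued that the product side, with its amide and alcohol, should be much more stable than the reactant side. From that the forecaster inferred that the saddle point should look like the reactant. It expected C7-H7 to be only moderately stretched there, and it expected C6-H7 to be still long.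

What the drawing alone fixes, for my own bookkeeping. Labelled reaction: `CC(N)([C:6](C)=[O:8])[CH:7](N)[OH:9]>>CC(N)([CH:6](C)[OH:8])[C:7](N)=[O:9]`. C6 is the ketone carbon, bearing a methyl group and doubly bonded to O8. C7 bears an amino group, H7 and the hydroxyl oxygen O9, which holds H9. C6 and C7 are both attached to the same quaternary carbon, the one with a methyl and an amino group. Two bonds form, namely C6-H7 and O8-H9. Two bonds break, namely C7-H7 and O9-H9. C7-O9 rises to a double bond. C6-O8 drops to a single bond. The reacting atoms close a ring of six atoms at the transition state.

Now the geometry of the saddle point, starting with the hydride. At the start H7 sits on its carbon with a C7-H7 distance of 1.11 Å at the reactant end of the path. The optimised saddle point has a C7-H7 distance of 1.58 Å at the transition state. On this breaking bond, the forecast of 1.32 Å for C7-H7 came out 0.26 Å too short. The other side of the hydride shift shows a C6-H7 distance of 1.51 Å. The forecast of 1.44 Å for C6-H7 came out 0.07 Å too short, which counts as a hit. For the proton, the same structure has an O9-H9 distance of 1.04 Å and an O8-H9 distance of 1.54 Å. The structure carries a single imaginary frequency of 1114i cm-1. Looking at what moves in that mode, of the stretching of the four forming and breaking bonds in the imaginary mode, C7-H7 makes up 45%, and of the stretching of the four forming and breaking bonds in the imaginary mode, C6-H7 makes up 44%. The proton side is also in it: of the stretching of the four forming and breaking bonds in the imaginary mode, O8-H9 makes up 8%, and of the stretching of the four forming and breaking bonds in the imaginary mode, O9-H9 makes up 3%.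

Next question: how far has each bond come. A convention to note here: bond orders are Wiberg bond orders in the IAO basis and charges are IAO charges, at B3LYP-D3(BJ)/def2-SVP. For the hydride pair, C7-H7 has covered 60% of the way to its product bond order at the transition state, and C6-H7 has covered 45% of the way to its product bond order. For the proton pair, O9-H9 has covered 19% of the way to its product bond order, and O8-H9 has covered 18% of the way to its product bond order. Regarding sequence, along the path C7-H7 changes before O9-H9, and along the path O8-H9 lags behind C6-H7. Along the path O8-H9 and O9-H9 change together. Along the path the bonds change in one stage. The spread among the bonds is expressed by a synchronicity of 0.68 at the transition state. On average the four forming and breaking bonds stand at 35% of their change in bond order at the transition state. As to where the saddle point lies, the blind forecast that the transition state would be early holds: the transition state is early.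

Charges on the moving hydrogen, reactant beside saddle point: the analysis puts 0.11 e on H7 at the reactant end of the path and -0.06 e on H7 at the transition state. Its donor carbon carries 0.20 e on C7 at the reactant end of the path and 0.38 e on C7 at the transition state.

Finally the energies. Convention for these: energies are given in electronic energy at ωB97M-V/def2-TZVP//B3LYP-D3(BJ)/def2-SVP in the gas phase, unless something else is named, and a barrier is counted from the minimum at the reactant end of the path. Between the two ends, the calculation finds a reaction energy in electronic energy between the minima at the two ends of the path at ωB97M-V/def2-TZVP//B3LYP-D3(BJ)/def2-SVP in the gas phase that comes to -14.5 kcal/mol. The climb to the saddle point comes out as a barrier of 50.0 kcal/mol in electronic energy above the minimum at the reactant end of the path at ωB97M-V/def2-TZVP//B3LYP-D3(BJ)/def2-SVP in the gas phase. For that height, the blind forecast of 35.0 kcal/mol for the barrier in electronic energy above the minimum at the reactant end of the path at ωB97M-V/def2-TZVP//B3LYP-D3(BJ)/def2-SVP in the gas phase came out 15.0 kcal/mol too low.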